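Study notes on one step, so that I can reread them later: `N#CC[C:2](CC#N)=[S+:6][O-:1].FC(F)(F)C[C:7]#[CH:9]>>N#CC[C:2]1(CC#N)[S:6][O:1][C:7](CC(F)(F)F)=[CH:9]1`.

The forecaster thought of the sulfine as a dipole adding across the triple bond, with both of its ends bonding in the same step.

As drawn, from left to right, this step is a 1,3-dipolar cycloaddition of a sulfine (a thiocarbonyl oxide) to an alkyne.

Partner A is `N#CC[C:2](CC#N)=[S+:6][O-:1]`, which bears O1, C2 and S6, and partner B is `[CH:9]#[C:7]CC(F)(F)F`, which bears C7 and C9.

Reading the drawing first. S6 stands between C2 and O1, with the formal positive charge on S6 and the formal negative charge on O1. C2 carries two cyanomethyl groups. C7 carries the trifluoroethyl group, and C9 is the terminal alkyne carbon with its hydrogen. Two bonds form, C2-C9 and O1-C7, and they close a five-membered ring of C2, S6, O1, C7 and C9. C2-S6 drops to a single bond, and the triple bond between C7 and C9 is drawn as a double bond in the product.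

Now the reasoning from the structures alone. The forecaster reasoned that the cyano groups would draw electron density out of the dipole and make it a weaker nucleophile. It reasoned that the trifluoroethyl group would leave the alkyne a poor donor as well. Neither partner should be activated toward the other. Bending the alkyne toward the ring shape should cost extra energy too. The forecaster concluded that the barrier would stand above those of activated dipoles with strained or push-pull alkynes.

For the geometry, the forecaster judged that the sulfine carbon C2 would be the nucleophilic end (probably a mistake, as in a sulfine that end is normally the oxygen) and that it would pair with the terminal carbon C9. C2-C9 should therefore be the shorter of the two forming distances. The two cyanomethyl groups and the long bonds to sulfur were expected to keep the gap between the two distances small. With the alkyne partly bent and the dipole partly pyramidalized, the saddle point should sit roughly midway along the path.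

Over to the calculation. The path has a single stage.

How long are the forming bonds at the saddle point? The optimised structure has C2-C9 measuring 2.19 Å at the transition state. The forecast of 2.25 Å for C2-C9 came out 0.06 Å too long, which counts as a hit. At the oxygen end of the ring, the same structure has O1-C7 measuring 2.26 Å. The forecast of 2.35 Å for O1-C7 came out 0.09 Å too long, which counts as a hit. For scale, the product has C2-C9 measuring 1.51 Å at the product end of the path and O1-C7 measuring 1.36 Å.

Next, the electronic side of the same structure. The charges are IAO charges and the bond orders are of Wiberg's kind, in the IAO basis, at B3LYP-D3(BJ)/def2-SVP. The two new links stand at a C2-C9 bond order of 0.35 at the transition state and an O1-C7 bond order of 0.25. Inside partner A the calculation has a C2-S6 bond order of 1.30 and an S6-O1 bond order of 1.17. Inside partner B there is a C9-C7 bond order of 2.49. C2-C9 has covered 35% of the way to its product bond order, and O1-C7 has covered 23% of the way to its product bond order. On average the two forming bonds stand at 29% of their change in bond order. The blind forecast that the transition state would be central does not hold: the saddle point is early.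

What about the electrons passing between the two molecules? Partner A has taken up 0.06 e of charge at the transition state, and partner B has given up 0.06 e of charge at the transition state. The separate molecules offer these frontier orbitals. Partner A has the HOMO of partner A at -7.8 eV at B3LYP-D3(BJ)/def2-SVP and the LUMO of partner A at -3.1 eV at B3LYP-D3(BJ)/def2-SVP. Partner B has the HOMO of partner B at -7.9 eV at B3LYP-D3(BJ)/def2-SVP and the LUMO of partner B at 0.5 eV at B3LYP-D3(BJ)/def2-SVP. The gap from the HOMO of partner B to the LUMO of partner A at B3LYP-D3(BJ)/def2-SVP, 4.8 eV, is smaller than the gap from the HOMO of partner A to the LUMO of partner B at B3LYP-D3(BJ)/def2-SVP, 8.3 eV.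

Now for the energies, and the height of the climb. Unless something else is named, an energy here is an electronic energy at ωB97M-V/def2-TZVP on geometries from B3LYP-D3(BJ)/def2-SVP in the gas phase, and a barrier is counted from the separated molecules. Over the whole step the calculation arrives at a reaction energy in electronic energy between the separate, relaxed molecules of the two sides at ωB97M-V/def2-TZVP//B3LYP-D3(BJ)/def2-SVP in the gas phase that comes to -55.8 kcal/mol. The climb splits into distortion and interaction: the 15.8 kcal/mol of electronic energy to distort partner A, the 9.0 kcal/mol of electronic energy to distort partner B and the electronic interaction energy of -14.6 kcal/mol between them add up to the barrier of 10.2 kcal/mol in electronic energy above the separated molecules at B3LYP-D3(BJ)/def2-SVP in the gas phase. A continuum medium enters as well. Going from the gas phase to the SMD (solvation model based on density) continuum model of toluene at B3LYP-D3(BJ)/def2-SVP, in electronic energy, raises the barrier, counted from the separated molecules, by 1.9 kcal/mol. Going from the gas phase to the SMD (solvation model based on density) continuum model of acetonitrile at B3LYP-D3(BJ)/def2-SVP, in electronic energy, raises the barrier, counted from the separated molecules, by 2.9 kcal/mol. Last, the comparison across methods. On the geometries optimised at B3LYP-D3(BJ)/def2-SVP, the saddle point's and those of the minima on both sides, the barrier in electronic energy above the separated molecules in the gas phase comes to 10.2 kcal/mol at B3LYP-D3(BJ)/def2-SVP, 17.8 kcal/mol at B3LYP/6-31G(d), 17.5 kcal/mol at B3LYP-D3(BJ)/def2-TZVP, 15.4 kcal/mol at ωB97X-D/def2-SVP and 19.9 kcal/mol at ωB97M-V/def2-TZVP. The blind forecast of 22.0 kcal/mol for the barrier in electronic energy above the separated molecules at ωB97M-V/def2-TZVP//B3LYP-D3(BJ)/def2-SVP in the gas phase came out 2.1 kcal/mol too high.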